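What happens when this azimine meets this alkyne, and how high is the barrier?

Begin with the groups that sit on the reacting atoms in `C/[N:8]=[N+:3](\C)[N-:7]C(=O)C(F)(F)F.CCO[C:2]#[CH:6]>>CCO[C:2]1=[CH:6][N:7](C(=O)C(F)(F)F)[N:3](C)[N:8]1C`: a methyl group on N8, another on N3, a trifluoroacetyl group on N7, an ethoxy group on C2 and a hydrogen on C6.

The step drawn here, read from left to right, is a 1,3-dipolar cycloaddition of an azimine to an alkyne.

Take the azimine `C/[N:8]=[N+:3](\C)[N-:7]C(=O)C(F)(F)F` on its own. Its three nitrogens form an open chain, with N3 in the middle and N8 and N7 at the two ends. N8 is joined to N3 by a double bond. N3 carries the formal positive charge, and N7 carries the formal negative charge. N7 is bonded to the carbonyl carbon of the trifluoroacetyl group, and the next carbon along that group bears three fluorines.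

Now the alkyne `[CH:6]#[C:2]OCC`. Its two carbons, C2 and C6, are joined by a triple bond. C2 is bonded to the oxygen of the ethoxy group, and C6 is the end of the molecule that carries hydrogen.

Two bonds form, and each links one end of the nitrogen chain to one end of the alkyne. N8-C2 forms between the nitrogen with the methyl group and the carbon with the ethoxy group. N7-C6 forms between the nitrogen with the trifluoroacetyl group and the carbon with the hydrogen. N8-N3 drops to a single bond. C2-C6, drawn triple in the alkyne, is drawn double in the product. No bond breaks as drawn.

The product `CCOC1=CN(C(=O)C(F)(F)F)N(C)N1C` is a five-membered ring of three nitrogens and two carbons, and it carries no formal charges.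

Both barriers count from the separated molecules, at B3LYP-D3(BJ)/def2-SVP in the gas phase, with geometries and harmonic frequencies of that level; in this class two molecules meet at the saddle point. Zero-point energy is what a molecule's vibrations keep at absolute zero; a barrier takes in its change from starting point to saddle point. A correction of +1.1 kcal/mol leads from 4.5 kcal/mol in electronic energy to 5.6 kcal/mol with zero-point energy. In the 338 reactions counted for this class the median correction is +1.0 kcal/mol, four in five from +0.7 kcal/mol to +1.3 kcal/mol. A margin of 0.3 kcal/mol around the electronic barrier plus 1.0 kcal/mol took in at least four in five of these reactions: keep it for a further reaction. This reaction's own sum, 5.5 kcal/mol, misses the computed 5.6 kcal/mol by 0.1 kcal/mol: inside the margin.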